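`CC(C)O[C:7](=[O:1])[CH:10]=[C:4]=[O:5].C[C:3]#[CH:6]>>CC(C)O[c:7]1[o:1][c:3](C)[cH:6][c:4](=[O:5])[cH:10]1`

`CC(C)O[C:7](=[O:1])[CH:10]=[C:4]=[O:5].CO[C:3]#[CH:6]>>CO[c:3]1[o:1][c:7](OC(C)C)[cH:10][c:4](=[O:5])[cH:6]1`

As drawn, from left to right, either reaction is a [4+2] cycloaddition of an alpha-oxoketene with an alkyne to a 4H-pyran-4-one.

The alpha-oxoketene is the same in the methyl member and the methoxy member: an isopropyl ester whose carbonyl carbon C7 carries O1 and is bonded to C10, a CH carbon joined by a double bond to the ketene carbon C4, which is double-bonded to O5. The partner in each reaction is an alkyne with the triple bond C3-C6, and C6 bears hydrogen. Two bonds form in both reactions: O1-C3 and C4-C6. No bond breaks as drawn. Within the oxoketene, O1-C7 drops to a single bond, C10-C4 drops to a single bond, and C7-C10 rises to a double bond; C3-C6 ends as a double bond. The one group that is changed is the substituent on C3: a methyl group in the methyl member, a methoxy group in the methoxy member. It sits directly on an atom that gains a bond. Each product is a six-membered ring of five carbons and one oxygen. Around that ring, O1 links C3 and C7, C3 links to C6, C6 to C4, C4 to C10 and C10 to C7. C4 keeps O5 as a ketone, C7 keeps the isopropoxy group, and C3 carries the methyl group or the methoxy group.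

At 1.0 kcal/mol or less a gap counts as too close to call; a barrier means, for both members, the height above the separated molecules; every barrier below is an electronic energy at B3LYP-D3(BJ)/def2-SVP; each structure is the one optimised in the gas phase, and the solvent model is laid on it by a single point.

The methyl member comes to a barrier of 14.8 kcal/mol in the gas phase, the methoxy member to one of 4.3 kcal/mol: the two lie 10.5 kcal/mol apart, and the methoxy member has the lower barrier.

In a conductor-like polarizable continuum model of acetonitrile the calculation gives 16.1 kcal/mol for the methyl member and 6.0 kcal/mol for the methoxy member; the gap is 10.1 kcal/mol, and the lower barrier is the methoxy member's.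

Set against the gas phase, the conductor-like model of acetonitrile moves the methyl member's barrier by +1.3 kcal/mol and the methoxy member's by +1.7 kcal/mol; taken as the methoxy member's barrier less the methyl member's, the gap is -10.5 kcal/mol in the gas phase and -10.1 kcal/mol in the conductor-like model of acetonitrile, a move of 0.4 kcal/mol.

For the 299 pairs counted in this class, which 216 reactions make up, a barrier's move has a median size of 2.6 kcal/mol, a gap's move one of 0.4 kcal/mol, and eight of ten gaps move by no more than 0.7 kcal/mol; counted over the 196 pairs whose gap is called in the gas phase: the same order in the conductor-like model of acetonitrile in 170, the other order in 2, too close to call in 24; this pair is among those counted.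

When a further pair of the class is taken up, the gap in the gas phase stands for the gap in the conductor-like model of acetonitrile, give or take 0.7 kcal/mol in eight cases of ten; a single barrier is another matter: its median move, 2.6 kcal/mol, is at least twice the gap's, 0.4 kcal/mol; these numbers are on the change of medium alone, not on how true the continuum model is.

Worked on this pair: a move of 0.4 kcal/mol, within the 0.7 kcal/mol that eight of ten keep; the methoxy member has the lower barrier in the gas phase and in the conductor-like model of acetonitrile alike: the order holds.

How often such an estimate holds was counted on some computed cases of the class; for further cases it may hold less often.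

Outside that comparison, on the same geometries, the more reliable ωB97M-V/def2-TZVP gives gas-phase barriers of 22.6 kcal/mol for the methyl member and 11.3 kcal/mol for the methoxy member.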